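Which bonds are made and which are lost, between which labelled atoms, in `COC(=O)[c:6]1c(=O)o[cH:4][cH:3][cH:9]1.C/[CH:8]=[CH:5]/C=O>>COC(=O)[C@@:6]12C(=O)O[C@@H:4]([CH:3]=[CH:9]1)[C@H:8](C)[C@H:5]2C=O`?

As drawn, from left to right, this step is a Diels-Alder reaction of a 2-pyrone with an alkene.

C6-C5 and C4-C8 are the two new bonds, and no atom leaves a partner. C5-C8 drops to a single bond. In the pyrone ring, C6-C9 and C3-C4 each drop to a single bond, and C9-C3 rises to a double bond.

The left side holds two molecules. The pyrone is a six-membered lactone ring of five carbons and one oxygen, with a methyl ester on the ring carbon next to the lactone carbonyl. That ester-bearing carbon is C6. C4 is the ring carbon bonded to the ring oxygen, and it carries one hydrogen, as do C3 and C9, which link it back to C6. The other molecule is crotonaldehyde, drawn as the trans alkene: C8 carries the methyl group and C5 the aldehyde group.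

The right side is one bicyclic lactone. C6 is bonded to the ester carbon, the lactone carbonyl carbon, C9 and C5. C4 is bonded to its hydrogen, the ring oxygen, C3 and C8. C5 keeps the aldehyde group and C8 the methyl group. The lactone unit forms a two-atom bridge between C6 and C4. The product is drawn with a defined configuration at C6, C4, C8 and C5.

By reaction energy is meant the difference between the separate, relaxed molecules of the two sides; both levels are run on one set of geometries, from B3LYP-D3(BJ)/def2-SVP; all energies are electronic energies in the gas phase.

From B3LYP-D3(BJ)/def2-SVP to B3LYP-D3(BJ)/def2-TZVP this step's reaction energy goes from -21.9 kcal/mol to -13.8 kcal/mol, a shift of +8.1 kcal/mol.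

For this class (317 counted steps), the median shift is +7.0 kcal/mol and eight of ten fall between +6.2 kcal/mol and +8.4 kcal/mol; this step, one of those counted, lies inside that span.

With a further step of this class in hand, add 7.0 kcal/mol to the value at B3LYP-D3(BJ)/def2-SVP, and the result estimates that step's reaction energy at B3LYP-D3(BJ)/def2-TZVP, usually to within 1.4 kcal/mol, that span's farthest reach from its median; it is the shift's spread that the margin measures: how near either level comes to the true value is another matter.

This step by the rule: -21.9 kcal/mol plus 7.0 kcal/mol comes to -14.9 kcal/mol; the calculation at B3LYP-D3(BJ)/def2-TZVP has -13.8 kcal/mol, a gap of 1.1 kcal/mol, inside the margin.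

How often such an estimate holds was counted on some computed cases of the class; for further cases it may hold less often.

B3LYP-D3(BJ)/def2-TZVP puts this step's reaction energy too high: on the same geometries ωB97M-V/def2-TZVP gives -28.2 kcal/mol.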